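Exam question: follow the reaction `C[C:2]#[N+:8][O-:6].C1C[C:4](=[O:7])C1>>C[C:2]1=[N:8][O:6][C:4]2(CCC2)[O:7]1` along its path, from the reactant end to the product end, and locate its transition state.

Answer: at the reactant end the bonding is that of the two molecules as drawn. In `C[C:2]#[N+:8][O-:6]`, C2 carries a methyl group and is triple-bonded to N8. N8 carries the positive formal charge and is bonded to O6, which carries the negative formal charge. In `[O:7]=[C:4]1CCC1`, C4 belongs to a four-membered carbon ring and is double-bonded to O7.

The step drawn here, read from left to right, is a 1,3-dipolar cycloaddition of a nitrile oxide to a carbonyl group.

The drawn product is `C[C:2]1=[N:8][O:6][C:4]2(CCC2)[O:7]1`. Two bonds form, and each joins an atom of one molecule to an atom of the other: C2-O7 and O6-C4. C2-N8 drops to a double bond and O7-C4 drops to a single bond. The atoms C2, N8, O6, C4 and O7 make up a new five-membered ring in the product. C4 belongs to this ring and to the four-membered ring, and it carries both oxygens. The methyl group stays on C2, and the product has no formal charges.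

The path needs a reference for its energies and its bond orders. Here the level is B3LYP-D3(BJ)/def2-SVP in the gas phase and the energies are given in electronic energy, unless something else is named; a barrier is counted from the complex of the two partners. The bond orders are of Wiberg's kind, in the IAO basis.

The atoms to watch are the two pairs that become bonded, C2 with O7 and O6 with C4. 3% into the stretch of the path in which the bonds change, the electronic energy at B3LYP-D3(BJ)/def2-SVP in the gas phase stands at 8.9 kcal/mol above the complex of the two partners; C2-O7 is 2.36 Å long (bond order 0.04), O6-C4 is 2.45 Å long (0.07).

Where does the transition state lie? The transition state comes at 40% of the stretch of the path in which the bonds change.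

How high is the barrier? The calculation finds a barrier in electronic energy above the complex of the two partners at B3LYP-D3(BJ)/def2-SVP in the gas phase that comes to 19.5 kcal/mol. Beside it stands a barrier in electronic energy above the complex of the two partners at ωB97M-V/def2-TZVP//B3LYP-D3(BJ)/def2-SVP in the gas phase that comes to 19.4 kcal/mol.

How far have the forming bonds come at the transition state? The two forming bonds have made 31% of their change in bond order at the transition state, on average: by that measure (under 40% early, over 60% late) it is early; where it lies on the way, in per cent of the stretch, is another measure.

On the descent from the saddle point, C2, O7, O6 and C4 are again the atoms to look at. 48% into the stretch of the path in which the bonds change, the electronic energy at B3LYP-D3(BJ)/def2-SVP in the gas phase stands at 18.6 kcal/mol above the complex of the two partners; C2-O7 is 1.86 Å long (bond order 0.43), O6-C4 is 2.05 Å long (0.38).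

The point at 48% of that stretch is not the path's end: its energy stands 42.2 kcal/mol above the minimum at the product end of the path. For the path as a whole, the calculation gives a -23.6 kcal/mol reaction energy in electronic energy between the minima at the two ends of the path at B3LYP-D3(BJ)/def2-SVP in the gas phase. On the same geometries the more reliable ωB97M-V/def2-TZVP gives this step a reaction energy of -32.1 kcal/mol.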